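I look at the drawn structures first. The ketene is `C[C:9](=[C:8]=O)C(C)C`. C9 carries a methyl group and an isopropyl group, and it is double-bonded to C8. C8 carries the ketene oxygen. The aldehyde is `CCC[CH:4]=[O:1]`. Its carbon C4 carries a propyl chain and a hydrogen, and it is double-bonded to O1. Now the changes. C9-C4 forms and C8-O1 forms. C9-C8 drops to a single bond, and C4-O1 drops to a single bond. The product `CCC[C@@H]1OC(=O)[C@]1(C)C(C)C` holds a four-membered lactone ring.

The forecaster reasoned that O1 would be a weak nucleophile and that the ketene would be only modestly activated. It expected the two groups on C9 to press toward the incoming propyl chain as C9-C4 closed. The forecaster concluded that the step would not be fast. The forecaster argued that the high-energy ketene and the strong lactone carbonyl would make the reaction release energy. It expected the four-membered ring and the quaternary C9 to hold that release back.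

Now I need an energy. What follows is electronic energy at ωB97M-V/def2-TZVP on geometries from B3LYP-D3(BJ)/def2-SVP in the gas phase wherever nothing else is named, with each barrier counted from the separated molecules. I commit to the bare saddle point: the calculation has a 26.2 kcal/mol barrier in electronic energy above the separated molecules at ωB97M-V/def2-TZVP//B3LYP-D3(BJ)/def2-SVP in the gas phase. The blind forecast of 26.0 kcal/mol for the barrier in electronic energy above the separated molecules at ωB97M-V/def2-TZVP//B3LYP-D3(BJ)/def2-SVP in the gas phase lies 0.2 kcal/mol under the calculated value and counts as a hit.

I go on through the kinds of energy. With zero-point energy included, I write down a 27.7 kcal/mol barrier in electronic energy with zero-point energy above the separated molecules at ωB97M-V/def2-TZVP//B3LYP-D3(BJ)/def2-SVP in the gas phase. Enthalpy comes next, and I note a 26.9 kcal/mol barrier in enthalpy above the separated molecules at ωB97M-V/def2-TZVP//B3LYP-D3(BJ)/def2-SVP in the gas phase. For free energy I arrive at a 41.2 kcal/mol barrier in free energy (harmonic, 1 atm) above the separated molecules at ωB97M-V/def2-TZVP//B3LYP-D3(BJ)/def2-SVP in the gas phase. Treating the low modes separately, I find a 41.8 kcal/mol barrier in free energy (low modes after Grimme, 1 atm) above the separated molecules at ωB97M-V/def2-TZVP//B3LYP-D3(BJ)/def2-SVP in the gas phase. One choice remains. A standard state says at which pressure or concentration every species is counted in a free energy, and for dissolved molecules that is a fixed molarity. On that footing I take a 39.3 kcal/mol barrier in free energy (harmonic, 1 M) above the separated molecules at ωB97M-V/def2-TZVP//B3LYP-D3(BJ)/def2-SVP in the gas phase. The low-mode treatment on the same footing gives a 39.9 kcal/mol barrier in free energy (low modes after Grimme, 1 M) above the separated molecules at ωB97M-V/def2-TZVP//B3LYP-D3(BJ)/def2-SVP in the gas phase.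

So far my zero has been the separated pair. Next I take the other zero and count a 30.1 kcal/mol barrier in electronic energy above the complex of the two partners at ωB97M-V/def2-TZVP//B3LYP-D3(BJ)/def2-SVP in the gas phase. Now the gap between the two zeros: counted from the complex of the two partners the barrier in electronic energy at B3LYP-D3(BJ)/def2-SVP in the gas phase is 5.7 kcal/mol higher than counted from the separated molecules. Keep basis-set superposition in mind: with a double-zeta basis, partners that sit close use each other's basis functions, so the complex and the saddle point both come out a few kcal/mol too low relative to the separated molecules.

I finish with the two ends of the reaction. The calculation arrives at a reaction energy in electronic energy between the separate, relaxed molecules of the two sides at ωB97M-V/def2-TZVP//B3LYP-D3(BJ)/def2-SVP in the gas phase that comes to -34.8 kcal/mol. The blind forecast of -20.0 kcal/mol for the reaction energy in electronic energy between the separate, relaxed molecules of the two sides at ωB97M-V/def2-TZVP//B3LYP-D3(BJ)/def2-SVP in the gas phase lies 14.8 kcal/mol over the calculated value.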